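The bonds to be made and broken stand in `C[N+:3](=[CH2:9])[CH-:4]/[C:8](C)=[C:5](/F)[CH3:6]>>C[N:3]([CH3:9])/[CH:4]=[C:8](/C)[C:5](F)=[CH2:6]`: H6-C9 is new on the product side, and H6-C6 is gone. As drawn, from left to right, this step is a [1,6] shift of hydrogen from a methyl group, cis to the dipole on the far carbon of the vinyl group, to the methylene end of a vinyl azomethine ylide, giving an N-methyl-1-aminodiene. On the left stands the ylide `[CH2:9]=[N+:3](C)[CH-:4]/[C:8](C)=[C:5](\[CH3:6])F`. N3 carries the positive formal charge, a methyl group and a double bond to the methylene carbon C9; C4, bonded to N3, carries the negative formal charge and one hydrogen. C4 is bonded to C8, which bears a methyl group and a double bond to C5. C5 bears fluorine and the methyl carbon C6. On the right stands the aminodiene `[CH2:6]=[C:5](F)/[C:8](C)=[CH:4]\[N:3](C)[CH3:9]`, with no formal charge on any atom. N3-C9 drops to a single bond, and C9 is now a methyl carbon on N3. C8-C4 rises to a double bond, C5-C8 drops to a single bond, and C6-C5 rises to a double bond, leaving C6 a methylene end on C5. The energies are electronic, in the gas phase; each reaction energy is taken between the reactant and the product, each at its lowest located minimum; one set of geometries, optimised at B3LYP-D3(BJ)/def2-SVP, serves both levels. This step's reaction energy is -25.5 kcal/mol at M06-2X/def2-TZVP and -26.1 kcal/mol at ωB97M-V/def2-TZVP; that is a shift of -0.6 kcal/mol. Within the class, over 127 counted steps, the median shift is -1.7 kcal/mol, with eight of ten between -2.6 kcal/mol and -1.0 kcal/mol; among those counted, this step lies over that span. On a further step of the class, its reaction energy at M06-2X/def2-TZVP less 1.7 kcal/mol stands for the one at ωB97M-V/def2-TZVP, with a margin of 0.9 kcal/mol, as far as that span reaches from the median; what the margin covers is the shift's spread among the counted steps, not the error of either level; 0.9 kcal/mol of margin on a median of 1.7 kcal/mol is more than half: what carries to a further step is the direction of the shift more than its size. Worked on this step, -25.5 kcal/mol less 1.7 kcal/mol makes -27.2 kcal/mol; the value computed at ωB97M-V/def2-TZVP is -26.1 kcal/mol; the difference, 1.1 kcal/mol, is outside the margin; without the median shift the two values lie 0.6 kcal/mol apart: on this step the rule widens the gap.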